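Notes to self on the step `C[C-:9](C)[NH+:1]=[CH2:8].C[CH3:4]>>C[CH:9](C)[NH:1][CH2:8][CH2:4]C`. What the forecaster could see: the two drawn reactants, the drawn product, the list of bonds that change, and the method to be used. What it could not see: any length, any bond order, any energy from the calculation.

Reading the drawing myself. Partner A is `[CH2:8]=[NH+:1][C-:9](C)C`, which bears N1, C8 and C9, and partner B is `C[CH3:4]`, which bears C4 and H4. C9 carries two methyl groups and the formal negative charge, N1 carries the formal positive charge, and C8 is the methylene end. In the product the former H4 sits on C9 and C4 is joined to C8. C9-H4 forms, C8-C4 forms, C4-H4 breaks. The reacting atoms C9, N1, C8, C4 and H4 make a ring of five atoms at the saddle point.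

Now the forecast, retold. The forecaster pictured one transition state in which H4 would move from C4 to C9 while C4 would bind to C8. It reasoned that the two methyl groups on C9 should make that carbon eager to take up the hydrogen. Against this, the forecaster argued that the alkane bond to hydrogen would be strong and would have no neighbouring group to help C4. The forecaster thought that the overall change should release energy, and that this should pull the saddle point toward the reactant side. It reasoned that the breaking bond would have to stretch enough to span both ends of the dipole, and that this should keep the barrier at the height expected for insertion into a plain alkane. From this the forecaster expected C4-H4 to be clearly lengthened, C8-C4 to be still long, and the transition state to be central.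

On to the optimised saddle point, geometry before energy. For the breaking bond the path starts with a C4-H4 distance of 1.10 Å at the reactant end of the path, and at the top there is a C4-H4 distance of 1.49 Å at the transition state. The forecast of 1.35 Å for C4-H4 is 0.14 Å shorter than the calculated value and counts as a hit. The new carbon-carbon contact comes next: the optimised structure has a C8-C4 distance of 2.60 Å, against a C8-C4 distance of 1.54 Å at the product end of the path. On this length, the blind forecast of 2.20 Å for C8-C4 at the transition state is 0.40 Å shorter than the calculated value. For completeness, the hydrogen transfer shows a C9-H4 distance of 1.32 Å.

How far has each bond come? A definition is needed here: by bond order is meant the Wiberg bond order in the IAO basis, by charge the IAO charge, at B3LYP-D3(BJ)/def2-SVP. Bond by bond, C9-H4 stands at 58% of its change in bond order at the transition state, and C4-H4 stands at 57% of its change in bond order. For the carbon-carbon bond, C8-C4 stands at 36% of its change in bond order. At the transition state, C8-C4 is less advanced than C9-H4. On average the three forming and breaking bonds stand at 50% of their change in bond order at the transition state. As for where the saddle point lies, the blind forecast that the transition state would be central holds: the saddle point is central.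

Next the cost of reaching that geometry. Convention for the energies: barriers are counted from the separated molecules; unless something else is named they are given in electronic energy, in the gas phase, at ωB97M-V/def2-TZVP//B3LYP-D3(BJ)/def2-SVP. Splitting the climb into its parts, the 26.3 kcal/mol of electronic energy to distort partner A, the 40.5 kcal/mol of electronic energy to distort partner B and the electronic interaction energy of -31.0 kcal/mol between them add up to the barrier of 35.8 kcal/mol in electronic energy above the separated molecules at B3LYP-D3(BJ)/def2-SVP in the gas phase. Between the two partners, the electronic distortion energy of partner B at B3LYP-D3(BJ)/def2-SVP in the gas phase, 40.5 kcal/mol, is larger than that of partner A, 26.3 kcal/mol.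

The other functional gives a 39.1 kcal/mol barrier in electronic energy above the separated molecules at M06-2X/def2-TZVP//B3LYP-D3(BJ)/def2-SVP in the gas phase. The reference value for these notes is a 37.7 kcal/mol barrier in electronic energy above the separated molecules at ωB97M-V/def2-TZVP//B3LYP-D3(BJ)/def2-SVP in the gas phase. The blind forecast of 30.0 kcal/mol for the barrier in electronic energy above the separated molecules at ωB97M-V/def2-TZVP//B3LYP-D3(BJ)/def2-SVP in the gas phase lies 7.7 kcal/mol under the calculated value.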